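At first sight of these structures the forecaster pictured a nitro group adding both its oxygens across a triple bond in a single transition state. Let us put the molecules on the board. Partner A is `COC(=O)[N+:5](=[O:6])[O-:8]`, which bears N5, O6 and O8, and partner B is `[CH:2]#[CH:1]`, which bears C1 and C2. We draw N5 with three neighbours: the ester carbon, O6 and O8. We mark the two bonds that must form, O6-C2 and O8-C1, and these close a ring of five atoms: N5, O6, C2, C1 and O8. In the drawn product N5 carries O6 and O8 by single bonds, and C2 and C1 are joined by a double bond.

Now back to the forecaster and its line of thought. The forecaster judged the nitro group a reluctant dipole. It reasoned that turning the delocalized nitrogen-oxygen system into two single carbon-oxygen bonds and a pyramidal nitrogen would exact a penalty. The forecaster thought partner B a poor partner too, and it reasoned that neither frontier pairing would be strong. The ester group on N5 should pull electron density from the nitro unit and should lower its empty orbital, which would help it accept density from the triple bond. Still the forecaster concluded that the penalty would remain, and it expected the barrier to carry that penalty. Since the dipole and partner B should each be symmetric, the forecaster reasoned that the two new bonds would form synchronously with equal lengths. The forecaster assumed that bond making would lag at both carbons. It judged the partial bonds against their final length and concluded that the transition state would stand in the middle of the path and be central.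

Now we turn to the calculation and take the geometry before any energy. The saddle point has a single imaginary frequency of 540i cm-1, and the path has a single stage. Of the stretching of the two forming bonds in the imaginary mode, O6-C2 makes up 51%. We measure the new bond on the C2 side, where the optimised structure has an O6-C2 distance of 1.95 Å at the transition state. The forecast of 2.05 Å for O6-C2 is 0.10 Å longer than the calculated value and counts as a hit. Across the ring the computed structure shows an O8-C1 distance of 1.97 Å. The forecast of 2.05 Å for O8-C1 is 0.08 Å longer than the calculated value and counts as a hit. Once the ring stands closed, the new bonds show an O6-C2 distance of 1.39 Å at the product end of the path and an O8-C1 distance of 1.39 Å.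

How far have the bonds come at the saddle point? The bond orders are of Wiberg's kind, in the IAO basis and the charges are IAO charges, at B3LYP-D3(BJ)/def2-SVP. The new bonds carry O6-C2 with a bond order of 0.43 at the transition state and O8-C1 with a bond order of 0.42. The old framework shows O6-N5 with a bond order of 1.28, N5-O8 with a bond order of 1.27 and C2-C1 with a bond order of 2.43. Counted as progress, O6-C2 has made 43% of its change in bond order, and O8-C1 has made 42% of its change in bond order. On average the two forming bonds stand at 42% of their change in bond order, with a synchronicity of 1.00 at the transition state. Along the path O6-C2 and O8-C1 change together, and O6-C2 and O8-C1 are about equally far along at the transition state. The blind forecast that the transition state would be central holds: this is a central transition state.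

What about the electrons? Charge crosses between the partners: partner B has given up 0.15 e of charge at the transition state, and partner A has taken up 0.15 e of charge at the transition state. On the carbon side we set C2 with a charge of -0.19 e at the reactant end of the path beside C2 with a charge of -0.12 e at the transition state. On the oxygen side we set O6 with a charge of -0.33 e at the reactant end of the path beside O6 with a charge of -0.30 e at the transition state. Turning to the frontier orbitals, the gap from the HOMO of partner A to the LUMO of partner B at B3LYP-D3(BJ)/def2-SVP, 9.2 eV, is larger than the gap from the HOMO of partner B to the LUMO of partner A at B3LYP-D3(BJ)/def2-SVP, 5.1 eV.

That leaves the energies, and we need a convention for them on the board: barriers are counted from the complex of the two partners; unless something else is named they are given in electronic energy, in the gas phase, at ωB97M-V/def2-TZVP//B3LYP-D3(BJ)/def2-SVP. Reaching this geometry has a price, and the electronic distortion energy of partner A at B3LYP-D3(BJ)/def2-SVP in the gas phase, 17.7 kcal/mol, is larger than that of partner B, 9.7 kcal/mol. Against that price stands an electronic interaction energy of -7.6 kcal/mol between the two distorted partners at the transition state at B3LYP-D3(BJ)/def2-SVP in the gas phase. Across the whole step the calculation gives a reaction energy of -26.3 kcal/mol in electronic energy between the minima at the two ends of the path at ωB97M-V/def2-TZVP//B3LYP-D3(BJ)/def2-SVP in the gas phase. For the climb itself we write down a barrier in electronic energy above the separated molecules at B3LYP-D3(BJ)/def2-SVP in the gas phase that comes to 19.9 kcal/mol. The figure we circle on the board is a barrier in electronic energy above the complex of the two partners at ωB97M-V/def2-TZVP//B3LYP-D3(BJ)/def2-SVP in the gas phase that comes to 30.5 kcal/mol. The blind forecast of 31.0 kcal/mol for the barrier in electronic energy above the complex of the two partners at ωB97M-V/def2-TZVP//B3LYP-D3(BJ)/def2-SVP in the gas phase lies 0.5 kcal/mol over the calculated value and counts as a hit.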